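`C=C/[CH:8]=[N+:9](/C)[CH2-:3].N#CC[CH:1]=[CH2:4]>>C=C[C@@H:8]1[N:9](C)[CH2:3][C@@H:1](CC#N)[CH2:4]1`

`C/[N+:9]([CH2-:3])=[CH:8]/[C:2](C)=[O:10].N#CC[CH:1]=[CH2:4]>>C[N:9]1[CH2:3][C@@H:1](CC#N)[CH2:4][C@@H:8]1[C:2](C)=[O:10]`

The pair shown is made of two reactions of a single class: from left to right as drawn, a 1,3-dipolar cycloaddition of an azomethine ylide to an alkene each time.

One swap separates the two drawings: the vinyl member has a vinyl group on C8, and the acetyl member has an acetyl group there, attached through its carbonyl carbon C2, with O10 as the carbonyl oxygen. Left-hand side, both members: two separate molecules. One is the ylide, the chain C8, N9, C3, with C8 drawn double-bonded to N9, a methyl group and a positive formal charge on N9, and a negative formal charge on the methylene end C3. The other is the alkene, with terminal carbon C4 double-bonded to C1 and a cyanomethyl group on C1. Right-hand side, both members: one uncharged molecule containing a five-membered ring of C8, N9, C3, C1 and C4. Two bonds form: C8-C4 and C3-C1. C4-C1 and C8-N9 each drop to a single bond. No pair of atoms bonded on the left ends up unbonded on the right. The changed group sits directly on C8, an atom whose bonds change, on both sides: at the end of the ylide chain on the left, and on the ring carbon between N9 and C4 on the right.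

A difference of 1.0 kcal/mol or less is too close to call; above that, the lower reaction energy is the more negative or less positive one; reactants and products keep the structures optimised at B3LYP-D3(BJ)/def2-SVP, at whichever level their energy is computed; one definition serves both members: right-hand side less left-hand side, taken between the separate, relaxed molecules of the two sides; neither the kind of energy nor the medium changes: each number is an electronic reaction energy in the gas phase.

At B3LYP-D3(BJ)/def2-SVP the vinyl member shows a reaction energy of -61.8 kcal/mol, the acetyl member one of -51.8 kcal/mol; the difference comes to 10.0 kcal/mol, and the lower value belongs to the vinyl member.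

For the reaction energy at ωB97M-V/def2-TZVP the calculation returns -69.8 kcal/mol for the vinyl member and -57.1 kcal/mol for the acetyl member: the vinyl member is lower in reaction energy by 12.7 kcal/mol.

The difference, the acetyl member's reaction energy less the vinyl member's, is what a formal exchange would cost or give: the acetyl member's reaction forwards together with the vinyl member's backwards.

On going from B3LYP-D3(BJ)/def2-SVP to ωB97M-V/def2-TZVP the reaction energy of the vinyl member shifts by -8.0 kcal/mol, the one of the acetyl member by -5.3 kcal/mol: the difference goes from +10.0 kcal/mol to +12.7 kcal/mol, a change of 2.7 kcal/mol.

For this class the count runs over 381 pairs, which draw on 354 reactions: 0.6 kcal/mol is the median size of a difference's change, 6.8 kcal/mol that of a reaction energy's shift; in eight pairs out of ten the change is 1.3 kcal/mol or less; a lower member can be named at B3LYP-D3(BJ)/def2-SVP in 298 pairs: at ωB97M-V/def2-TZVP the same member is lower in 265, the other in 1, and the call is too close in 32; this pair is part of that count.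

Given a further pair from this class, no correction is applied: the difference at B3LYP-D3(BJ)/def2-SVP is taken over at ωB97M-V/def2-TZVP, and eight times out of ten that misses by 1.3 kcal/mol or less; the lower member stays the lower in 265 of 298 pairs that can be ranked; single reaction energies are shifted at least twice as much, 6.8 kcal/mol against 0.6 kcal/mol in the median; the 1.3 kcal/mol reflects how the differences scatter, not how accurate either level is.

For this pair the rule is off by 2.7 kcal/mol, a miss outside the 1.3 kcal/mol that covers eight pairs in ten; the ranking is the same both times: the vinyl member lies lower at B3LYP-D3(BJ)/def2-SVP and at ωB97M-V/def2-TZVP.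

How often such an estimate holds was counted on some computed cases of the class; for further cases it may hold less often.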